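In `CC(C)(C)/[CH:4]=[C:1](\F)[CH+][CH:5]=[CH2:8]>>CC(C)(C)[C@H:4]1[CH2:8][CH+:5]C=[C:1]1F`, one bond has to be made, C8-C4, and none is drawn as broken outright. The drawn reactant is an open chain with a formal positive charge, and the new bond joins its two ends: the methylene end C8 and C4, which carries the tert-butyl group. C8-C5 drops to a single bond. C1-C4 also drops to a single bond. A new double bond appears between C1 and the unlabelled carbon that held the formal charge in the reactant, and the drawn product places that charge on C5. Fluorine stays on C1. The drawn product holds a five-membered ring.

As drawn, from left to right, this step is a 4 pi electrocyclic ring closure of a pentadienyl cation.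

How high is the barrier of this step? How does that number move from one kind of energy to the next, and from where is it counted?

What follows is electronic energy at ωB97M-V/def2-TZVP on geometries from B3LYP-D3(BJ)/def2-SVP in the gas phase wherever nothing else is named, with each barrier counted from the reactant at its lowest located minimum. For this step the calculation gives a barrier in electronic energy above the reactant at its lowest located minimum at ωB97M-V/def2-TZVP//B3LYP-D3(BJ)/def2-SVP in the gas phase that comes to 10.1 kcal/mol. Zero-point energy is the first correction, and with it the saddle point stands at a barrier in electronic energy with zero-point energy above the reactant at its lowest located minimum at ωB97M-V/def2-TZVP//B3LYP-D3(BJ)/def2-SVP in the gas phase that comes to 9.8 kcal/mol. Going from electronic energy to electronic energy with zero-point energy at B3LYP-D3(BJ)/def2-SVP in the gas phase moves the barrier, counted from the reactant at its lowest located minimum, by 0.3 kcal/mol, which counts as about the same. Turning to enthalpy, the same saddle point has a barrier in enthalpy above the reactant at its lowest located minimum at ωB97M-V/def2-TZVP//B3LYP-D3(BJ)/def2-SVP in the gas phase that comes to 9.0 kcal/mol. Free energy is the next kind, and the harmonic treatment yields a barrier in free energy (harmonic, 1 atm) above the reactant at its lowest located minimum at ωB97M-V/def2-TZVP//B3LYP-D3(BJ)/def2-SVP in the gas phase that comes to 11.2 kcal/mol. Going from electronic energy to free energy (harmonic, 1 atm) at B3LYP-D3(BJ)/def2-SVP in the gas phase raises the barrier, counted from the reactant at its lowest located minimum, by 1.1 kcal/mol. The treatment of low modes is the next choice, and the computed value is a barrier in free energy (low modes after Grimme, 1 atm) above the reactant at its lowest located minimum at ωB97M-V/def2-TZVP//B3LYP-D3(BJ)/def2-SVP in the gas phase that comes to 10.7 kcal/mol. Going from electronic energy to free energy (low modes after Grimme, 1 atm) at B3LYP-D3(BJ)/def2-SVP in the gas phase moves the barrier, counted from the reactant at its lowest located minimum, by 0.6 kcal/mol, which counts as about the same.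

The standard state of a free energy for a dissolved species is the reference concentration at which that species is taken to be present. With that reference, the harmonic count is a barrier in free energy (harmonic, 1 M) above the reactant at its lowest located minimum at ωB97M-V/def2-TZVP//B3LYP-D3(BJ)/def2-SVP in the gas phase that comes to 11.2 kcal/mol. The low-mode count is a barrier in free energy (low modes after Grimme, 1 M) above the reactant at its lowest located minimum at ωB97M-V/def2-TZVP//B3LYP-D3(BJ)/def2-SVP in the gas phase that comes to 10.7 kcal/mol.

Each of these barriers starts from the reactant at its lowest located minimum. The minimum at the reactant end of the path is a starting point of its own. Back in electronic energy and counted from there, the step has a barrier in electronic energy above the minimum at the reactant end of the path at ωB97M-V/def2-TZVP//B3LYP-D3(BJ)/def2-SVP in the gas phase that comes to 2.2 kcal/mol.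

Where does the step lead? The path ends at the cyclic cation `CC(C)(C)[C@H]1C[CH+]C=C1F`. The step has a reaction energy in electronic energy between the minima at the two ends of the path at ωB97M-V/def2-TZVP//B3LYP-D3(BJ)/def2-SVP in the gas phase that comes to -31.7 kcal/mol. The calculation also reports a reaction energy in electronic energy between the minima at the two ends of the path at B3LYP-D3(BJ)/def2-SVP in the gas phase that comes to -26.0 kcal/mol.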